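Look at the reactant, `[H]/[N:4]=[CH:7]/C(O)C[CH:6]([NH2:5])[CH2:2]O`, and see what sits on the reacting atoms. C7 is the carbon of an imine whose nitrogen is N4, and its other neighbour is a carbon that bears a hydroxyl group. One methylene group further along the chain comes C6, which bears the amino nitrogen N5 with its hydrogen H5, and also C2, the carbon of a hydroxymethyl group. Now set the product beside it: `[H]/[N:5]=[CH:6]/CC(O)[CH:7]([NH2:4])[CH2:2]O`.

Which bonds differ between the two drawings? C6-C2 breaks and C2-C7 forms, so the hydroxymethyl group sits on C7 in the product. N5-H5 breaks and N4-H5 forms, so the hydrogen has changed its nitrogen. The imine and the amine have swapped places as well. How many atoms take part? Count C2, C7, N4, H5, N5 and C6: the reacting atoms form a ring of six atoms at the saddle point.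

What would one expect from the drawings alone? The forecaster reasoned that a saturated carbon handed from one carbon to another should sit between the two with both partial bonds long and weak. It thought that the bonds of such a migrating carbon would be loosened before the new one is established. It argued that the imine carbon would become a good acceptor only once the hydrogen begins to arrive on N4. The forecaster therefore expected the breaking carbon-carbon bond to be further along than the forming one. The forecaster judged that the two hydroxyl groups would be spectators and that poor overlap at the migrating carbon should make the step costly.

Now to the saddle point itself. How long are the four partial bonds there? The calculation gives C2-C7 at 2.20 Å and N4-H5 at 1.51 Å and C6-C2 at 2.39 Å and N5-H5 at 1.13 Å at the transition state. On the forming carbon-carbon contact: the forecast of 2.25 Å for C2-C7 was 0.05 Å too long, which counts as a hit. On the breaking one: the forecast of 2.15 Å for C6-C2 was 0.24 Å too short.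

Lengths alone do not tell you how far a bond has changed, and for that you need bond orders. A word on terms: by bond order is meant the Wiberg bond order in the IAO basis, by charge the IAO charge, at B3LYP-D3(BJ)/def2-SVP on the data set's geometries. For the carbon that is handed over, the calculation finds that C6-C2 stands at 70% of its change in bond order at the transition state, and that C2-C7 stands at 43% of its change in bond order. On these two bonds: the blind forecast that C6-C2 would be further along than C2-C7 at the transition state holds: at the transition state, C2-C7 is less advanced than C6-C2. And the hydrogen? Here N5-H5 stands at 32% of its change in bond order at the transition state, and N4-H5 stands at 29% of its change in bond order. Set against the breaking carbon-carbon bond, at the transition state, N5-H5 is less advanced than C6-C2. What of the two carbon-nitrogen bonds that swap their roles? The calculation gives a bond order of 1.50 for C6-N5 at the transition state and a bond order of 1.50 for C7-N4. Where does the saddle point stand between the two sides? By the calculation, the four forming and breaking bonds have made 43% of their change in bond order on average, and the transition state is central.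

Only now do we ask what this costs, and you need the convention for that: the level is B3LYP-D3/TZVP in the gas phase and the energies are given in electronic energy, unless something else is named; a barrier is counted from the reactant as the data set optimised it on its own. Bond orders and charges are ours, at B3LYP-D3(BJ)/def2-SVP on the geometries of the RGD1 data set; the energies are that set's own, at B3LYP-D3/TZVP; the set assigned the saddle point to this reaction with a trained classifier, and it reports no path followed from it at a DFT level. How high is the climb? The calculation gives a 74.7 kcal/mol barrier in electronic energy at B3LYP-D3/TZVP in the gas phase (above the reactant as the data set optimised it on its own). On the barrier: the blind forecast of 62.0 kcal/mol for the barrier in electronic energy at B3LYP-D3/TZVP in the gas phase (above the reactant as the data set optimised it on its own) was 12.7 kcal/mol too low. How do the two sides compare? The calculation gives a -3.9 kcal/mol reaction energy in electronic energy at B3LYP-D3/TZVP in the gas phase (between the molecules of the two sides, each as the data set optimised it on its own). For the way back it gives a 78.6 kcal/mol reverse barrier in electronic energy at B3LYP-D3/TZVP in the gas phase (above the product as the data set optimised it on its own).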